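`C[N+:6](C)([O-:1])[CH2:4][C:3]#[C:7]C1CCCC1>>C[N:6](C)[O:1][C:7](C1CCCC1)=[C:3]=[CH2:4]`

`C[N+:6](C)([O-:1])[CH2:4][C:3]#[C:7]c1cccc(Cl)c1>>C[N:6](C)[O:1][C:7](c1cccc(Cl)c1)=[C:3]=[CH2:4]`

Each of the two reactions drawn here, read from left to right, is a [2,3] shift of propargylamine N-oxides to O-allenyl hydroxylamines.

Both reactions share one reacting framework. The nitrogen N6 is the positively charged centre of an amine oxide: it carries two methyl groups, the negatively charged oxygen O1 and the methylene carbon C4, and C4 is bonded to C3 of the carbon-carbon triple bond C7-C3. In both reactions the new bond C7-O1 forms and the bond C4-N6 breaks. C3-C4 rises to a double bond, and C7-C3 drops from a triple to a double bond. N6 and O1 stay bonded to each other and carry no formal charge in the products. The one group that is changed stands on C7, an atom that gains a bond. In the cyclopentyl member, C7 carries a saturated five-membered carbon ring through one of its ring carbons; in the 3-chlorophenyl member, C7 carries a benzene ring with a chlorine atom meta to the ring carbon bonded to C7. Each product is a terminal allene: C4 is its methylene end, C3 its central carbon, and C7 bears the changed group and O1.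

Gaps of 1.0 kcal/mol or less are left uncalled; no structure is optimised anew for the other kind of energy: geometries and harmonic frequencies are those of B3LYP-D3(BJ)/def2-SVP; the level B3LYP-D3(BJ)/def2-SVP and the gas phase apply to every barrier here; for either member a barrier is the height above the reactant at its lowest located minimum; a free energy here means 298.15 K and an ideal gas at 1 atm for every molecule.

In electronic energy, the cyclopentyl member has a barrier of 13.1 kcal/mol and the 3-chlorophenyl member one of 12.2 kcal/mol; with 0.9 kcal/mol between the two, the barriers are too close to call.

In free energy the calculation gives 12.6 kcal/mol for the cyclopentyl member and 10.5 kcal/mol for the 3-chlorophenyl member: the 3-chlorophenyl member has the lower barrier, by 2.1 kcal/mol.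

From electronic energy to free energy the cyclopentyl member's barrier moves by -0.5 kcal/mol and the 3-chlorophenyl member's by -1.7 kcal/mol; the 3-chlorophenyl member's barrier less the cyclopentyl member's makes a gap of -0.9 kcal/mol before the change and of -2.1 kcal/mol after, a move of 1.2 kcal/mol.

Across 49 counted pairs of 39 reactions in this class, the same change of the kind of energy moves a barrier by 1.8 kcal/mol in the median and a pair's gap by 0.3 kcal/mol, sizes without sign; eight of ten gaps move by 1.1 kcal/mol or less; of the 18 pairs whose gap is called in electronic energy, the order in free energy is the same in 14, the reverse in none and too close to call in 4; this pair is one of those counted.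

Turning to a further pair of the class, what the gap is in electronic energy serves as the estimate in free energy, and eight of ten stay within 1.1 kcal/mol of that; the barriers themselves move at least twice as far: 1.8 kcal/mol in the median against 0.3 kcal/mol; these numbers are on the change of the kind of energy alone, not on how true the harmonic treatment is.

For this pair the gap's move is 1.2 kcal/mol: beyond the 1.1 kcal/mol that covers eight cases of ten; the order of the two is too close to call in electronic energy and called in free energy, with the 3-chlorophenyl member the lower.

How often such an estimate holds was counted on some computed cases of the class; for further cases it may hold less often.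

On the same geometries the more reliable ωB97M-V/def2-TZVP gives electronic barriers of 22.5 kcal/mol for the cyclopentyl member and 21.7 kcal/mol for the 3-chlorophenyl member.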